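`O=[N+]([O-])[C:1](=[CH:6]/[CH:9]=[CH2:7])/[CH:2]=[CH:8]\[CH3:5]`

The reactant carries a nitro group on C1, the middle carbon of a chain of seven carbons, and the two atoms that exchange the hydrogen lie at the ends of that chain: C5 is a methyl carbon bonded to C8, and C7 is a methylene end bonded to C9. With its labels, the step is drawn as `O=[N+]([O-])[C:1](=[CH:6]/[CH:9]=[CH2:7])/[CH:2]=[CH:8]\[CH3:5]>>O=[N+]([O-])[C:1](/[CH:6]=[CH:9]\[CH3:7])=[CH:2]/[CH:8]=[CH2:5]`. H5 leaves C5 and arrives at C7, so H5-C7 forms and H5-C5 breaks. Along the chain, C5-C8, C2-C1 and C6-C9 rise to double bonds, while C8-C2, C1-C6 and C9-C7 drop to single bonds.

As drawn, from left to right, this step is a [1,7]-sigmatropic hydrogen shift.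

The forecaster pictured a twisted, helical transition state. It reasoned that the twisting would give up part of the conjugation of the chain. It also expected a partly broken carbon-hydrogen bond at that point, and both costs should enter the barrier. The nitro group on C1 was expected to have only a slight effect on that barrier. For the two ends of the step, the forecaster reasoned that the product was the same compound as the reactant, with the two arms exchanging roles. The reaction should therefore be degenerate, with both sides equal in energy.

Unless something else is named, an energy here is an electronic energy at ωB97M-V/def2-TZVP on geometries from B3LYP-D3(BJ)/def2-SVP in the gas phase, and a barrier is counted from the reactant at its lowest located minimum.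

For the climb to the saddle point, the calculation gives a barrier in electronic energy above the reactant at its lowest located minimum at ωB97M-V/def2-TZVP//B3LYP-D3(BJ)/def2-SVP in the gas phase that comes to 27.2 kcal/mol. The blind forecast of 25.0 kcal/mol for the barrier in electronic energy above the reactant at its lowest located minimum at ωB97M-V/def2-TZVP//B3LYP-D3(BJ)/def2-SVP in the gas phase was 2.2 kcal/mol too low.

The same saddle point can be quoted in other kinds of energy. With zero-point energy included, the step has a barrier in electronic energy with zero-point energy above the reactant at its lowest located minimum at ωB97M-V/def2-TZVP//B3LYP-D3(BJ)/def2-SVP in the gas phase that comes to 24.9 kcal/mol. The enthalpy counterpart is a barrier in enthalpy above the reactant at its lowest located minimum at ωB97M-V/def2-TZVP//B3LYP-D3(BJ)/def2-SVP in the gas phase that comes to 24.0 kcal/mol.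

The free energy of activation is the difference in Gibbs energy between the saddle point and the reactant, with thermal and entropic terms counted alongside the electronic energy. The harmonic treatment yields a barrier in free energy (harmonic, 1 atm) above the reactant at its lowest located minimum at ωB97M-V/def2-TZVP//B3LYP-D3(BJ)/def2-SVP in the gas phase that comes to 26.6 kcal/mol. A separate handling of the low modes gives a barrier in free energy (low modes after Grimme, 1 atm) above the reactant at its lowest located minimum at ωB97M-V/def2-TZVP//B3LYP-D3(BJ)/def2-SVP in the gas phase that comes to 26.5 kcal/mol. A change of standard state brings a barrier in free energy (harmonic, 1 M) above the reactant at its lowest located minimum at ωB97M-V/def2-TZVP//B3LYP-D3(BJ)/def2-SVP in the gas phase that comes to 26.6 kcal/mol. For the low-mode treatment, the same change brings a barrier in free energy (low modes after Grimme, 1 M) above the reactant at its lowest located minimum at ωB97M-V/def2-TZVP//B3LYP-D3(BJ)/def2-SVP in the gas phase that comes to 26.5 kcal/mol.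

The step leads to its product. The path closes with a reaction energy in electronic energy between the minima at the two ends of the path at ωB97M-V/def2-TZVP//B3LYP-D3(BJ)/def2-SVP in the gas phase that comes to 0.0 kcal/mol. The geometry calculation shows a reaction energy in electronic energy between the minima at the two ends of the path at B3LYP-D3(BJ)/def2-SVP in the gas phase that comes to 0.0 kcal/mol. Next comes a reaction energy in electronic energy between the separate, relaxed molecules of the two sides at ωB97M-V/def2-TZVP//B3LYP-D3(BJ)/def2-SVP in the gas phase that comes to 0.0 kcal/mol. The blind forecast of 0.0 kcal/mol for the reaction energy in electronic energy between the separate, relaxed molecules of the two sides at ωB97M-V/def2-TZVP//B3LYP-D3(BJ)/def2-SVP in the gas phase was exactly right, which counts as a hit.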